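I begin with what the forecaster could see: the structures, the bonds that change, the level and the medium. The numbers of the calculation stayed hidden from it. I will read the same drawing. The step as drawn is `C[C:9](C)=[N+:2]=[N-:1].COC[CH:4]=[C:6](C)C>>COC[C@H:4]1[N:1]=[N:2][C:9](C)(C)[C:6]1(C)C`. As drawn, from left to right, this step is a 1,3-dipolar cycloaddition of a diazo compound to an alkene. Partner A is `C[C:9](C)=[N+:2]=[N-:1]`, which bears N1, N2 and C9, and partner B is `COC[CH:4]=[C:6](C)C`, which bears C4 and C6.

I go through the atoms. C9 carries two methyl groups and a double bond to N2. N2 bears the positive formal charge and N1 the negative one. C4 carries one hydrogen and the methoxymethyl group. C6 carries two methyl groups. C4 and C6 share the double bond. Two bonds form: C9-C6 and N1-C4. C9-N2 drops to a single bond. C6-C4 drops to a single bond. The product ring has five atoms: N1, N2, C9, C6 and C4. That much is settled.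

Now the forecast. The forecaster reasoned that the carbon end of the diazo group would be the nucleophilic end. It judged the alkene a poor electronic match, with no electron-withdrawing group on it. The barrier should be clearly higher than for an activated alkene. The forecaster expected a further cost from joining two carbons that would each bring two methyl groups. On geometry, the forecaster expected the two new contacts to be unequal. N1-C4 should close in tightly, with a small nitrogen end and a carbon bearing one hydrogen and the methoxymethyl group. C9-C6 should stay the longer contact. The forecaster pictured both contacts still distant from their final lengths, and it concluded that the transition state would be central.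

Now the computed path. The path runs in one stage, and along the path C9-C6 and N1-C4 change together. I go to the saddle point. The optimised structure has a C9-C6 distance of 2.33 Å at the transition state. The forecast of 2.45 Å for C9-C6 is 0.12 Å longer than the calculated value and counts as a hit. The second contact comes in as an N1-C4 distance of 2.22 Å. The forecast of 2.15 Å for N1-C4 is 0.07 Å shorter than the calculated value and counts as a hit. Next comes a C9-C6 distance of 1.58 Å at the product end of the path and an N1-C4 distance of 1.49 Å.

Next, the energy. Unless the sentence names something else, read every energy as electronic energy at ωB97M-V/def2-TZVP on geometries from B3LYP-D3(BJ)/def2-SVP in the gas phase and every barrier as measured from the separated molecules. I start with the cost of reshaping each molecule. It takes 19.5 kcal/mol of electronic energy to distort partner A into its transition-state shape at B3LYP-D3(BJ)/def2-SVP in the gas phase. Partner B asks for 12.6 kcal/mol of electronic energy to distort partner B into its transition-state shape at B3LYP-D3(BJ)/def2-SVP in the gas phase. Against these stands an electronic interaction energy of -21.3 kcal/mol between the two distorted partners at the transition state at B3LYP-D3(BJ)/def2-SVP in the gas phase. The climb then comes out as a 10.7 kcal/mol barrier in electronic energy above the separated molecules at B3LYP-D3(BJ)/def2-SVP in the gas phase. The figure I commit to is a 15.2 kcal/mol barrier in electronic energy above the separated molecules at ωB97M-V/def2-TZVP//B3LYP-D3(BJ)/def2-SVP in the gas phase. The blind forecast of 26.0 kcal/mol for the barrier in electronic energy above the separated molecules at ωB97M-V/def2-TZVP//B3LYP-D3(BJ)/def2-SVP in the gas phase lies 10.8 kcal/mol over the calculated value. The whole step comes with a reaction energy that comes to -41.9 kcal/mol in electronic energy between the separate, relaxed molecules of the two sides at ωB97M-V/def2-TZVP//B3LYP-D3(BJ)/def2-SVP in the gas phase.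

One question remains: how far have the bonds come at the saddle point? The bond orders are of Wiberg's kind, in the IAO basis and the charges are IAO charges, at B3LYP-D3(BJ)/def2-SVP. The new bonds stand as C9-C6 with a bond order of 0.33 at the transition state and N1-C4 with a bond order of 0.32. The bonds of the starting framework stand as C9-N2 with a bond order of 1.23, C6-C4 with a bond order of 1.50 and N2-N1 with a bond order of 2.26. In terms of progress, C9-C6 has made 35% of its change in bond order, and N1-C4 has made 32% of its change in bond order. On average the two forming bonds stand at 34% of their change in bond order. The blind forecast that the transition state would be central does not hold: the saddle point is early.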